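`C[N:7]([N:2]=[C:1]=O)[CH:4]=O`

N7-C1, C4-N2, N7-C4 and N2-C1 are the bonds that change in `C[N:7]([N:2]=[C:1]=O)[CH:4]=O>>C[N:7]1[C:1](=O)[N:2]1[CH:4]=O`. Two carbon-nitrogen bonds form, a carbon-nitrogen bond breaks and a carbon-nitrogen double bond becomes a single bond: this step and the other members of its class, steps that start from one molecule, taken from a public data set and computed anew, share this pattern of bonds. The sorting looks at the changing bonds and at which of them share an atom, at nothing beyond in the molecule; the members hold up to 10 non-hydrogen atoms.

Reactant: one open-chain molecule, drawn without formal charges, built around a single bond between the two nitrogens. N7 has three neighbours: a methyl group, the formyl carbon C4 and N2. C4 bears a hydrogen and a double-bonded oxygen. N2 has two neighbours, N7 and C1, and its bond to C1 is double. C1 is the central carbon of an isocyanate group, with one double bond to N2 and another to its oxygen.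

Now the changes, read straight off the drawing. N7-C1 forms, which ties N7 to the isocyanate carbon. N2-C1 drops to a single bond. C4-N2 forms and N7-C4 breaks, which hands the formyl group from one nitrogen to the other. At the saddle point the reacting atoms form a ring of four atoms.

Product: one molecule again, an isomer of the reactant. New in it is a three-membered ring of N7, C1 and N2, with C1 as a ring carbonyl carbon. N7 now bears the methyl group and two ring bonds, and N2 bears the formyl group and two ring bonds.

The two barriers told here count from the minimum at the reactant end of the path; in this class one molecule passes through the saddle point; all at B3LYP-D3(BJ)/def2-SVP in the gas phase, the geometries and harmonic frequencies too. At absolute zero the vibrations still hold energy, the zero-point energy; its change up to the saddle point corrects the electronic barrier. -1.6 kcal/mol: that is the correction of this step, whose barrier is 63.0 kcal/mol in electronic energy and 61.4 kcal/mol with zero-point energy. 97 steps counted for the class: a median correction of -1.9 kcal/mol, four in five between -3.4 kcal/mol and -1.0 kcal/mol; this step's correction lies inside that range. For a further step of the class: its electronic barrier less 1.9 kcal/mol, margin 1.5 kcal/mol: enough in at least four of five counted steps. Tried on this step: 63.0 kcal/mol with 1.9 kcal/mol taken off comes to 61.1 kcal/mol; the calculation gives 61.4 kcal/mol: 0.3 kcal/mol off, inside the margin.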